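Take the step as drawn, `FC(F)(F)O/[CH:1]=[CH:9]/[CH:8]=[CH:3]/CCCC[CH:6]=[CH2:4]>>FC(F)(F)O[C@H:1]1[CH2:4][C@H:6]2CCCC[C@H:3]2[CH:8]=[CH:9]1`, and look at what sits on the reacting atoms. C1 carries the trifluoromethoxy group through its oxygen. C3, at the other end of the run C1, C9, C8, C3, carries a chain of four methylene groups, and that chain ends at C6. C6 is doubly bonded to C4, a methylene end. C8 and C9 bear hydrogen alone. In the drawing, C1 is doubly bonded to C9 and C3 is doubly bonded to C8, with C8-C9 as the single bond between them. Two bonds form, C3-C6 and C1-C4. C8-C9 rises to a double bond. C3-C8 drops to a single bond, C9-C1 drops to a single bond, and C6-C4 drops to a single bond. The drawn product holds two six-membered rings, fused to each other.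

The step drawn here, read from left to right, is an intramolecular Diels-Alder reaction.

The forecaster judged the oxygen on C1 a weak donor, since its three fluorines would damp it. The forecaster reasoned that the alkene at C6 and C4 would bring no activating group of its own. The barrier should then be set mainly by the cost of bringing the two double bonds together against the tether. The forecaster expected a barrier with no electronic help in it. It reasoned that C3-C6 would change before C1-C4, since the tether would hold C3 and C6 close and C3 would carry the larger share of electron density. With both new bonds still long, the transition state should sit midway between the two ends of the path. The path should run in one stage, with no intermediate on the way.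

Now to the calculation. For the energies, what follows is electronic energy at B3LYP-D3(BJ)/def2-SVP in the gas phase wherever nothing else is named, with each barrier counted from the minimum at the reactant end of the path. The bond orders are of Wiberg's kind, in the IAO basis.

Take C3-C6 and C1-C4 on the way up: at 23% of the stretch of the path in which the bonds change the electronic energy at B3LYP-D3(BJ)/def2-SVP in the gas phase is 9.5 kcal/mol above the minimum at the reactant end of the path, with C3-C6 at 2.52 Å (bond order 0.11), C1-C4 at 2.52 Å (0.11).

Where does the transition state lie? The transition state comes at 46% of the stretch of the path in which the bonds change. The blind forecast that the transition state would be central does not hold: judged by how far the bond changes have come, the transition state is early.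

The climb to the transition state is a barrier in electronic energy above the minimum at the reactant end of the path at B3LYP-D3(BJ)/def2-SVP in the gas phase that comes to 14.0 kcal/mol. Beside it stands a barrier in electronic energy above the minimum at the reactant end of the path at ωB97M-V/def2-TZVP//B3LYP-D3(BJ)/def2-SVP in the gas phase that comes to 20.2 kcal/mol. On the height of the climb, the blind forecast of 24.0 kcal/mol for the barrier in electronic energy above the minimum at the reactant end of the path at B3LYP-D3(BJ)/def2-SVP in the gas phase was 10.0 kcal/mol too high.

Do C3-C6 and C1-C4 change together or one after the other? The blind forecast that C3-C6 would change before C1-C4 along the path does not hold: along the path C1-C4 and C3-C6 change together. C3-C6 reaches half of its change at 56% of the stretch of the path in which the bonds change, and C1-C4 reaches half of its change at 56% of that stretch. As for the path as a whole, the blind forecast that the path would run in one stage holds: along the path the bonds change in one stage.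

Past the saddle point, watch C3-C6 and C1-C4: at 75% of the stretch of the path in which the bonds change the electronic energy at B3LYP-D3(BJ)/def2-SVP in the gas phase is 2.1 kcal/mol below the minimum at the reactant end of the path, with C3-C6 at 1.96 Å (bond order 0.75), C1-C4 at 1.94 Å (0.78).

At 75% of that stretch the path is not yet at its end: the energy there lies 42.0 kcal/mol above the minimum at the product end of the path. The step has a reaction energy in electronic energy between the minima at the two ends of the path at B3LYP-D3(BJ)/def2-SVP in the gas phase that comes to -44.1 kcal/mol.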